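`[CH:2]#[N+:1][S-:6].COC(=O)[CH:4]=[CH2:7]`

Let us start with the bonds that have to change. Two bonds form: C2-C7 and S6-C4. C2-C7 joins the carbon at the end of the triple bond to the methylene end of the alkene. S6-C4 joins the sulfur to the carbon that bears the ester group. Two existing bonds change as well. C2-N1 is drawn as a triple bond on the left and as a double bond on the right, and C7-C4 drops to a single bond.

Now the structures on the board. On the left stands `[CH:2]#[N+:1][S-:6]`. Here C2 bears one hydrogen and is triple-bonded to N1, N1 carries the positive formal charge, and S6, bonded to N1, carries the negative one. Beside it stands `COC(=O)[CH:4]=[CH2:7]`, with the ester group on C4 and with C7 as the methylene end of the double bond. On the right stands `COC(=O)[C@H:4]1[S:6][N:1]=[CH:2][CH2:7]1`. This molecule has a five-membered ring, and the ester group stays on that ring. Reading the labels, S6 is bonded to N1 and C4, and C2 is bonded to N1 and C7. Neither N1 nor S6 carries a formal charge on the right.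

The step drawn here, read from left to right, is a 1,3-dipolar cycloaddition of a nitrile sulfide to an alkene.

What do we want to know? How high is the barrier? Where along the path does the transition state lie? Does the path stop anywhere on the way? And what is the energy of the whole step?

We should agree on conventions. Throughout, energies are given in electronic energy at B3LYP-D3(BJ)/def2-SVP in the gas phase, unless something else is named, and a barrier is counted from the complex of the two partners. Also, the bond orders are of Wiberg's kind, in the IAO basis.

We walk from the reactant end and keep two contacts in view, the gap between C2 and C7 and the gap between S6 and C4. In the calculation, 2% into the stretch of the path in which the bonds change, the electronic energy at B3LYP-D3(BJ)/def2-SVP in the gas phase stands at 3.8 kcal/mol above the complex of the two partners; C2-C7 is 2.71 Å long (bond order 0.06), S6-C4 is 3.08 Å long (0.05).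

Next we look for the top of the climb. Where does it lie? The transition state comes at 28% of the stretch of the path in which the bonds change. Judged by how far the bond changes have come, the transition state is early. How high is it? The calculation gives a 7.3 kcal/mol barrier in electronic energy above the complex of the two partners at B3LYP-D3(BJ)/def2-SVP in the gas phase. Right beside it stands a 10.6 kcal/mol barrier in electronic energy above the complex of the two partners at ωB97M-V/def2-TZVP//B3LYP-D3(BJ)/def2-SVP in the gas phase. And does the path stop on the way? The path runs in one stage.

Now we pass the saddle point and look at the same two contacts on the other side. On the computed path, 75% into the stretch of the path in which the bonds change, the electronic energy at B3LYP-D3(BJ)/def2-SVP in the gas phase stands at 18.6 kcal/mol below the complex of the two partners; C2-C7 is 1.55 Å long (bond order 0.94), S6-C4 is 2.45 Å long (0.67).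

At 75% of that stretch the path is not yet at its end: the energy there lies 20.7 kcal/mol above the minimum at the product end of the path. For the whole step we have a -39.3 kcal/mol reaction energy in electronic energy between the minima at the two ends of the path at B3LYP-D3(BJ)/def2-SVP in the gas phase. This step's reaction energy is better taken from ωB97M-V/def2-TZVP, which on the same geometries gives -47.7 kcal/mol.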